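We start with the ring of atoms in which the bonds change, and we write the step on the board as drawn: `N#C[C:9]#[C:3][CH2:4][S:2][CH:8]=[CH2:1]>>N#C[C:9]([CH2:1][CH:8]=[S:2])=[C:3]=[CH2:4]`. At the saddle point the reacting atoms form a ring of six: C1, C8, S2, C4, C3 and C9.

Let us walk around that ring on the reactant. C1 is a terminal methylene, double-bonded to C8. C8 is bonded to S2, and S2 to the methylene C4. C4 is attached to C3, and C3 and C9 share the triple bond, with the cyano group on C9. Now the product. C1-C9 forms and S2-C4 breaks. C8-S2 rises to a double bond, and C1-C8 drops to a single bond. C4-C3 rises to a double bond, and C3-C9, drawn triple on the left, is drawn double on the right.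

As drawn, from left to right, this step is a propargyl Claisen-type [3,3]-sigmatropic rearrangement to an allene.

We have two questions on the board. How high is the barrier for this reorganisation, and how far does its number differ from level to level? The saddle point and the minima on both sides were optimised at B3LYP-D3(BJ)/def2-SVP, and every other level is a single point on those same structures.

What follows is electronic energy at B3LYP-D3(BJ)/def2-SVP in the gas phase, with each barrier counted from the reactant at its lowest located minimum, wherever nothing else is named. For the geometry's own level, the calculation finds a barrier that comes to 22.6 kcal/mol above the reactant at its lowest located minimum, in electronic energy at B3LYP-D3(BJ)/def2-SVP in the gas phase. Across the whole step, the same structures carry a -5.2 kcal/mol reaction energy between the reactant and the product, each at its lowest located minimum, in electronic energy at B3LYP-D3(BJ)/def2-SVP in the gas phase.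

We keep the basis set and turn to B3LYP/def2-SVP. This single point gives the step a barrier that comes to 25.5 kcal/mol above the reactant at its lowest located minimum, in electronic energy at B3LYP/def2-SVP//B3LYP-D3(BJ)/def2-SVP in the gas phase. Its counterpart for the whole step is a -4.6 kcal/mol reaction energy between the reactant and the product, each at its lowest located minimum, in electronic energy at B3LYP/def2-SVP//B3LYP-D3(BJ)/def2-SVP in the gas phase. Setting this beside the geometry's own level, from B3LYP-D3(BJ)/def2-SVP to B3LYP/def2-SVP//B3LYP-D3(BJ)/def2-SVP the barrier, counted from the reactant at its lowest located minimum, rises by 2.9 kcal/mol; both barriers are in electronic energy in the gas phase.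

Now we change both functional and basis set, with PBE0-D3(BJ)/def2-TZVP. Here the step has a barrier that comes to 24.0 kcal/mol above the reactant at its lowest located minimum, in electronic energy at PBE0-D3(BJ)/def2-TZVP//B3LYP-D3(BJ)/def2-SVP in the gas phase. For reactant and product we write down a -4.0 kcal/mol reaction energy between the reactant and the product, each at its lowest located minimum, in electronic energy at PBE0-D3(BJ)/def2-TZVP//B3LYP-D3(BJ)/def2-SVP in the gas phase. Against the geometry's own level, from B3LYP-D3(BJ)/def2-SVP to PBE0-D3(BJ)/def2-TZVP//B3LYP-D3(BJ)/def2-SVP the barrier, counted from the reactant at its lowest located minimum, rises by 1.4 kcal/mol; both barriers are in electronic energy in the gas phase.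

We stay with that basis set for one more functional, ωB97M-V/def2-TZVP. The calculation now yields a barrier that comes to 28.0 kcal/mol above the reactant at its lowest located minimum, in electronic energy at ωB97M-V/def2-TZVP//B3LYP-D3(BJ)/def2-SVP in the gas phase. The two minima are separated by a -5.0 kcal/mol reaction energy between the reactant and the product, each at its lowest located minimum, in electronic energy at ωB97M-V/def2-TZVP//B3LYP-D3(BJ)/def2-SVP in the gas phase. One shift remains for the board: from B3LYP-D3(BJ)/def2-SVP to ωB97M-V/def2-TZVP//B3LYP-D3(BJ)/def2-SVP the barrier, counted from the reactant at its lowest located minimum, rises by 5.4 kcal/mol; both barriers are in electronic energy in the gas phase.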